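Notes on this pair: `CC[O:4][C:2]1(CCOC)[N:6]=[N:9]1>>CC[O:4][C:2]CCOC.[N:6]#[N:9]` is the methoxymethyl member and `CC[O:4][C:2]1(CC2CCCC2)[N:6]=[N:9]1>>CC[O:4][C:2]CC1CCCC1.[N:6]#[N:9]` the cyclopentyl member. The pair shown is made of two reactions of a single class: each time, from left to right as drawn, a loss of dinitrogen from a diazirine to a carbene.

Shared by both reactions: the left-hand side is a single molecule, a ring of C2, N6 and N9 with a double bond between the two nitrogens, and C2 carries an ethoxy group through O4 plus a side chain that starts with a methylene. The right-hand side is two molecules: dinitrogen, made of N6 and N9, and a carbene with its divalent centre at C2. C2-N6 and C2-N9 are lost, so the ring is open and C2 has two neighbours left, O4 and the side chain. No new bond joins atoms that were unbonded on the left; the right-hand side has a triple bond between N6 and N9 where the left-hand side has a double bond.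

The one changed group hangs on that first methylene of the side chain: a methoxymethyl group in the methoxymethyl member, a cyclopentyl ring bonded through one ring carbon in the cyclopentyl member. On both sides of each reaction it stands in one place: a methylene away from C2, neither on C2 nor next to it.

Both reaction energies are defined alike: the difference between the separate, relaxed molecules of the two sides, with the left-hand side subtracted; the four reaction energies are electronic energies, computed for the gas phase; two reaction energies within 1.0 kcal/mol of each other are too close to call; otherwise the more negative one is named as the lower; structures are not part of the comparison: reactants and products are those optimised at B3LYP-D3(BJ)/def2-SVP for both levels. Taken at B3LYP/def2-SVP, the reaction energy is 3.3 kcal/mol in the methoxymethyl member's case and 0.8 kcal/mol in the cyclopentyl member's, so that the cyclopentyl member lies 2.5 kcal/mol lower. The reaction energies at B3LYP-D3(BJ)/def2-SVP are 4.7 kcal/mol (the methoxymethyl member) and 4.4 kcal/mol (the cyclopentyl member); the two differ by 0.3 kcal/mol: too close to call. The cyclopentyl member's reaction energy less the methoxymethyl member's equals the energy of an exchange on paper, in which the cyclopentyl member's reaction runs forwards and the methoxymethyl member's backwards. The methoxymethyl member's reaction energy shifts by +1.4 kcal/mol between B3LYP/def2-SVP and B3LYP-D3(BJ)/def2-SVP; the cyclopentyl member's shifts by +3.6 kcal/mol; the difference was -2.5 kcal/mol and becomes -0.3 kcal/mol: a change of 2.2 kcal/mol. For 102 counted pairs from 78 reactions of the class, one reaction energy shifts by 2.9 kcal/mol and a pair's difference by 0.4 kcal/mol (median sizes); in eight pairs out of ten the difference changes by 1.3 kcal/mol at most; of 71 pairs with a lower member at B3LYP/def2-SVP, that member is still the lower at B3LYP-D3(BJ)/def2-SVP in 55, the other one in 1, and the call is too close in 15; the pairs counted for the class include this pair. On a further pair from this class, the difference at B3LYP/def2-SVP is kept as the estimate at B3LYP-D3(BJ)/def2-SVP, with 1.3 kcal/mol either way covering eight cases out of ten; of the 71 ranked pairs the ranking survives in 55; one reaction energy alone shifts by 2.9 kcal/mol in the median, at least double the 0.4 kcal/mol of a difference; agreement between the two settings is counted; the accuracy of either level is a separate matter. For this pair the rule is off by 2.2 kcal/mol, a miss outside the 1.3 kcal/mol that covers eight pairs in ten; and a ranking is possible at B3LYP/def2-SVP (the cyclopentyl member lower) but not at B3LYP-D3(BJ)/def2-SVP.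

How often such an estimate holds was counted on some computed cases of the class; for further cases it may hold less often.

On the same geometries the more reliable ωB97M-V/def2-TZVP gives reaction energies of -0.5 kcal/mol for the methoxymethyl member and -2.1 kcal/mol for the cyclopentyl member. By those values the cyclopentyl member has the lower reaction energy. In electronic energy the step for the cyclopentyl member is therefore downhill, not uphill.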